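Two bonds have to form in `O=C1CC[N+:7](=[CH2:3])[N-:6]1.C[CH:1]=[O:8]>>C[C@H:1]1[CH2:3][N:7]2CCC(=O)[N:6]2[O:8]1`: C3-C1 and N6-O8. Each partner gives up a double bond: C3-N7 drops to a single bond, and C1-O8 drops to a single bond. The saddle point between these two ends has the exo shape.

As drawn, from left to right, this step is a 1,3-dipolar cycloaddition of an azomethine imine to a carbonyl group.

This way round is computed here as a rival to the other one; whether partners of these two kinds take it in an experiment is not said here.

There is one saddle point here, but what has to be known before anyone quotes its barrier? Which kind of energy is meant, counted from where, by which method and in what surroundings? How far does the number move when each of these is changed?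

To fix the terms, energies are given in electronic energy at ωB97M-V/def2-TZVP//B3LYP-D3(BJ)/def2-SVP in the gas phase, unless something else is named, and a barrier is counted from the separated molecules. On that footing, the step faces a 20.3 kcal/mol barrier in electronic energy above the separated molecules at ωB97M-V/def2-TZVP//B3LYP-D3(BJ)/def2-SVP in the gas phase.

Do the vibrations of the molecules belong in the answer? Including the zero-point energy, the calculation has a 22.6 kcal/mol barrier in electronic energy with zero-point energy above the separated molecules at ωB97M-V/def2-TZVP//B3LYP-D3(BJ)/def2-SVP in the gas phase.

The enthalpy of activation is the difference in enthalpy between the saddle point and the separated molecules, with the thermal energy of their motion included. What does that quantity come to? The computed value is a 21.5 kcal/mol barrier in enthalpy above the separated molecules at ωB97M-V/def2-TZVP//B3LYP-D3(BJ)/def2-SVP in the gas phase.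

Free energy comes next, and it asks for two further choices: a treatment of the low modes and a standard state. The plain treatment yields a 35.5 kcal/mol barrier in free energy (harmonic, 1 atm) above the separated molecules at ωB97M-V/def2-TZVP//B3LYP-D3(BJ)/def2-SVP in the gas phase. Does the treatment of the low modes matter? The alternative yields a 35.7 kcal/mol barrier in free energy (low modes after Grimme, 1 atm) above the separated molecules at ωB97M-V/def2-TZVP//B3LYP-D3(BJ)/def2-SVP in the gas phase. And the standard state? Taken as a concentration, it brings a 33.6 kcal/mol barrier in free energy (harmonic, 1 M) above the separated molecules at ωB97M-V/def2-TZVP//B3LYP-D3(BJ)/def2-SVP in the gas phase, and the alternative for the low modes brings a 33.8 kcal/mol barrier in free energy (low modes after Grimme, 1 M) above the separated molecules at ωB97M-V/def2-TZVP//B3LYP-D3(BJ)/def2-SVP in the gas phase.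

Do the same geometries give the same barrier under other methods? Side by side, keeping the structures of the saddle point and of the minima on both sides as B3LYP-D3(BJ)/def2-SVP gave them, the barrier in electronic energy above the separated molecules in the gas phase is 16.8 kcal/mol at B3LYP-D3(BJ)/def2-SVP, 15.1 kcal/mol at B3LYP-D3(BJ)/6-31G(d), 14.3 kcal/mol at PBE0-D3(BJ)/def2-SVP, 17.7 kcal/mol at PBE0-D3(BJ)/def2-TZVP and 20.3 kcal/mol at ωB97M-V/def2-TZVP. Set against the geometry's own level, in electronic energy in the gas phase, the change from B3LYP-D3(BJ)/def2-SVP to B3LYP-D3(BJ)/6-31G(d)//B3LYP-D3(BJ)/def2-SVP lowers the barrier, counted from the separated molecules, by 1.7 kcal/mol, and in electronic energy in the gas phase, the change from B3LYP-D3(BJ)/def2-SVP to PBE0-D3(BJ)/def2-SVP//B3LYP-D3(BJ)/def2-SVP lowers the barrier, counted from the separated molecules, by 2.5 kcal/mol. For the remaining comparison, in electronic energy in the gas phase, the change from B3LYP-D3(BJ)/def2-SVP to PBE0-D3(BJ)/def2-TZVP//B3LYP-D3(BJ)/def2-SVP moves the barrier, counted from the separated molecules, by 0.9 kcal/mol, which counts as about the same.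

What of the surroundings? With the first solvent, going from the gas phase to a conductor-like polarizable continuum model of acetonitrile at B3LYP-D3(BJ)/def2-SVP, in electronic energy, raises the barrier, counted from the separated molecules, by 3.7 kcal/mol, and going from the gas phase to the SMD (solvation model based on density) continuum model of acetonitrile at B3LYP-D3(BJ)/def2-SVP, in electronic energy, raises the barrier, counted from the separated molecules, by 2.5 kcal/mol. With the second solvent, going from the gas phase to a conductor-like polarizable continuum model of toluene at B3LYP-D3(BJ)/def2-SVP, in electronic energy, raises the barrier, counted from the separated molecules, by 2.0 kcal/mol, and going from the gas phase to the SMD (solvation model based on density) continuum model of toluene at B3LYP-D3(BJ)/def2-SVP, in electronic energy, raises the barrier, counted from the separated molecules, by 1.4 kcal/mol.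

Where does the step lead? The path has a reaction energy in electronic energy between the minima at the two ends of the path at B3LYP-D3(BJ)/def2-SVP in the gas phase that comes to 23.2 kcal/mol. It also has a reaction energy in electronic energy between the minima at the two ends of the path at ωB97M-V/def2-TZVP//B3LYP-D3(BJ)/def2-SVP in the gas phase that comes to 16.1 kcal/mol.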